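Two bonds have to break in `C[C:6]1=[C:5](C2CCCC2)[CH2:1][C:8](=[O:2])[CH2:3]1>>C[C:6]([C:5](C1CCCC1)=[CH2:1])=[CH2:3].[C-:8]#[O+:2]`: C1-C8 and C3-C8. Both tie C8 into the five-membered ring, and C8 leaves with O2 attached. C8-O2 rises to a triple bond. C1-C5 rises to a double bond, C6-C3 rises to a double bond, and C5-C6 drops to a single bond. As drawn, from left to right, this step is a cheletropic loss of carbon monoxide from a cyclic ketone to a diene.

We want to ask how high the saddle point of this step lies. Which number do we write on the board when several kinds of energy are on offer? And from which point do we count it?

We fix our ground: barriers are counted from the reactant at its lowest located minimum; unless something else is named they are given in electronic energy, in the gas phase, at ωB97M-V/def2-TZVP//B3LYP-D3(BJ)/def2-SVP. On that footing the calculation gives a barrier of 58.7 kcal/mol in electronic energy above the reactant at its lowest located minimum at ωB97M-V/def2-TZVP//B3LYP-D3(BJ)/def2-SVP in the gas phase.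

Now we walk along the kinds of energy, one at a time. Zero-point energy comes in, and we stand at a barrier of 56.5 kcal/mol in electronic energy with zero-point energy above the reactant at its lowest located minimum at ωB97M-V/def2-TZVP//B3LYP-D3(BJ)/def2-SVP in the gas phase. Next on the board is enthalpy, with a barrier of 56.7 kcal/mol in enthalpy above the reactant at its lowest located minimum at ωB97M-V/def2-TZVP//B3LYP-D3(BJ)/def2-SVP in the gas phase. Free energy comes after that, where the calculation has a barrier of 56.5 kcal/mol in free energy (harmonic, 1 atm) above the reactant at its lowest located minimum at ωB97M-V/def2-TZVP//B3LYP-D3(BJ)/def2-SVP in the gas phase. Changing the standard state brings us to a barrier of 56.5 kcal/mol in free energy (harmonic, 1 M) above the reactant at its lowest located minimum at ωB97M-V/def2-TZVP//B3LYP-D3(BJ)/def2-SVP in the gas phase.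

The treatment of low modes after Grimme gives each vibration an entropy between that of a harmonic oscillator and that of a free rotor, closer to the rotor the softer the vibration, and it leaves zero-point energy and enthalpy harmonic. With that treatment in place we write down a barrier of 56.4 kcal/mol in free energy (low modes after Grimme, 1 atm) above the reactant at its lowest located minimum at ωB97M-V/def2-TZVP//B3LYP-D3(BJ)/def2-SVP in the gas phase. The other standard state then gives a barrier of 56.4 kcal/mol in free energy (low modes after Grimme, 1 M) above the reactant at its lowest located minimum at ωB97M-V/def2-TZVP//B3LYP-D3(BJ)/def2-SVP in the gas phase.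

That leaves the zero. These figures start from the reactant at its lowest located minimum. The path has a minimum of its own at the reactant end, and from that point we read a barrier of 58.7 kcal/mol in electronic energy above the minimum at the reactant end of the path at ωB97M-V/def2-TZVP//B3LYP-D3(BJ)/def2-SVP in the gas phase.

Where does the step lead? Our path ends with a reaction energy of 30.6 kcal/mol in electronic energy between the minima at the two ends of the path at B3LYP-D3(BJ)/def2-SVP in the gas phase. We close on a reaction energy of 26.0 kcal/mol in electronic energy between the minima at the two ends of the path at ωB97M-V/def2-TZVP//B3LYP-D3(BJ)/def2-SVP in the gas phase.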